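The same bonds stand at both ends of this step, and every atom keeps its neighbours. We put the molecule on the board: `O=C(c1cc(ccc1O)Cl)Nc1ccc(c([N+](=O)[O-])c1)[N:5]1[C@H:6]([CH2:2]C)[CH2:3][CH2:1][CH2:4][CH2:7]1`. The step is a piperidine ring leaving its chair. The ring runs C6-C3-C1-C4-C7-N5, and N5 bonds back to C6 to complete it. C6 carries an ethyl group, attached through C2, and N5 carries a benzene ring. That benzene ring holds a nitro group on the carbon beside the one bonded to N5. Across from N5, an amide nitrogen leads through a carbonyl to a further benzene ring bearing a chlorine and a hydroxyl group. All of this rides along while the ring folds. The source of both geometries and energies is the neural network potential OrbMol v2. We put our questions on the board before we look at any figures. Does the ethyl group stand along the ring axis or out to the side in the starting chair? Where does the ring go from there? Does N5 stay planar as the ring folds? How much pucker does the ring carry at each point? What does the trip cost? The chair is the one in which C2 on C6 is axial. A chair with an axial group need not be the lower of the ring's two chairs. A chair stands at the start and a boat-like form at the end. We now follow the geometry through the three points. In the chair the sum of the three bond angles at N5 is about 360°, at the transition state 359°, in the boat-like form about 360°. The total pucker of the ring reads 0.57 Å in the transition structure, against 0.56 Å in the chair and 0.76 Å in the boat-like form. We note what stands behind these figures and those still to come. The potential mimics ωB97M-V in def2-TZVPD. Now we turn to the energy ladder, point by point. The zero is the starting form, with gas-phase electronic energy, unless noted. We climb to a saddle point 8.3 kcal/mol above the start in electronic energy, and we write down 7.9 kcal/mol as the free energy of activation at 298 K (low modes treated after Grimme). The barrier is that of a single starting conformer. The step ends 4.0 kcal/mol above its start in electronic energy. In free energy at 298 K, end minus start is 4.1 kcal/mol. The boat-like form sits behind a barrier of 4.3 kcal/mol in electronic energy for the way back. This is the first leg of a ring inversion; the way on to the other chair was not computed.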